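Start with what the forecaster could see, and what it could not. It saw the reactant `C#CCC(N)=O`, the two products `[H][H]` and `[H]/N=C1\O[C@@H]1C#C`, and the list of bonds that change. It saw no energy, no distance and no bond order from any calculation. You can put yourself in the same position by reading the labelled reaction `C#C[CH2:1][C:2](=[O:4])[NH2:7]>>[H][H].[H]/[N:7]=[C:2]1\[O:4][C@@H:1]1C#C`.

What has to happen? H1 sits on C1, the carbon that also carries the ethynyl group. H7 sits on the amide nitrogen N7. C1-H1 breaks and N7-H7 breaks. H7-H1 forms, which gives the hydrogen molecule. O4-C1 forms, and with C2 between the two atoms a ring of three atoms closes. C2-O4 drops to a single bond, and N7-C2 rises to a double bond. The reacting atoms of the transition state form a ring of six atoms.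

How did the forecaster reason from there? The forecaster reasoned that a hydrogen molecule would have to be assembled from two hydrogens on atoms that are not bonded to each other. It reasoned that the small ring with its exocyclic imine would have to be built in the same event, and that this should add to the cost. The forecaster thought that the ethynyl group could give C1 only slight support. The forecaster judged that the amide nitrogen would have to give up its usual sharing of the lone pair with the carbonyl group. It expected the product to be costly in energy, so it expected a transition state that would look like the product and lie late. For the barrier, the forecaster argued from what eliminations of molecular hydrogen from saturated carbon and nitrogen centres should cost, and it expected the ring to push the value up. For the old bonds, it expected C1-H1 to be considerably stretched. It expected N7-H7 to be stretched somewhat less, since the forecaster thought that this hydrogen would be given up more readily.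

Now to the calculation, geometry first. The saddle point shows 0.88 Å for H7-H1 and 2.09 Å for O4-C1 and 1.86 Å for C1-H1 and 1.60 Å for N7-H7 at the transition state. For scale, the calculation gives a C1-H1 distance of 1.10 Å at the reactant end of the path and an N7-H7 distance of 1.01 Å.

How far has each bond come? A word on the measures: the charges are IAO charges and the bond orders are of Wiberg's kind, in the IAO basis, at B3LYP-D3(BJ)/def2-SVP. By that count, C1-H1 has made 78% of its change in bond order at the transition state, and N7-H7 has made 75% of its change in bond order. For the hydrogen molecule, H7-H1 has made 64% of its change in bond order. For the ring closure, O4-C1 has made 34% of its change in bond order. As for the sequence, along the path O4-C1 lags behind H7-H1. Over the whole set, the four forming and breaking bonds have made 63% of their change in bond order on average at the transition state.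

And what happens to H1 on its way off the carbon? The calculation gives a charge of 0.18 e on H1 at the reactant end of the path and then a charge of -0.10 e on H1 at the transition state.

How high is the climb? The convention comes here: the level is ωB97M-V/def2-TZVP//B3LYP-D3(BJ)/def2-SVP in the gas phase and the energies are given in electronic energy, unless something else is named; a barrier is counted from the minimum at the reactant end of the path. The calculation gives a barrier of 114.6 kcal/mol in electronic energy above the minimum at the reactant end of the path at ωB97M-V/def2-TZVP//B3LYP-D3(BJ)/def2-SVP in the gas phase. For the whole step it gives a reaction energy of 78.1 kcal/mol in electronic energy between the minima at the two ends of the path at ωB97M-V/def2-TZVP//B3LYP-D3(BJ)/def2-SVP in the gas phase.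

Now you can go through the guesses one at a time. On the position of the saddle point: the blind forecast that the transition state would be late holds: the transition state is late. On the bond from carbon to hydrogen: the blind forecast of 1.55 Å for C1-H1 at the transition state came out 0.31 Å too short. On the bond from nitrogen to hydrogen: the forecast of 1.38 Å for N7-H7 came out 0.22 Å too short. On the energy: the blind forecast of 93.0 kcal/mol for the barrier in electronic energy above the minimum at the reactant end of the path at ωB97M-V/def2-TZVP//B3LYP-D3(BJ)/def2-SVP in the gas phase came out 21.6 kcal/mol too low.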